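The first thought on seeing `C1(C([C@H]([C@H](/C=C(/[CH:8]=[C:9](/[O:5][CH2:6][CH:4]=[CH2:3])C=C(C)C)C)O)CO1)=C)=O>>CC(=C[C:9]([C@H:8]([CH2:3][CH:4]=[CH2:6])/C(=C/[C@@H]([C@@H]1COC(=O)C1=C)O)C)=[O:5])C` would be of a shift through the chain C3, C4, C6, O5, C9, C8. This is the Claisen rearrangement of an allyl enol ether. In the reactant O5 joins C6 of the allyl unit to C9. C9 also bears a branched alkenyl group, and C8 bears an alkenyl chain. As drawn, C3-C8 forms and C6-O5 breaks. C9-C8 becomes a single bond and O5-C9 becomes double. C3-C4 turns into a single bond and C4-C6 rises to a double bond.

The forecaster reasoned from the barrier of the unsubstituted parent. The branched alkenyl group on C9 should stabilise the transition state by favouring the developing enone. The alkenyl group on C8 should also delocalise the allyl-like character developing on that terminus. The forecaster expected a strongly exothermic step with a carbonyl group forming, and it reasoned that the transition state should be early. A barrier under that of the parent was therefore expected. For the geometry, the forecaster expected bond breaking ahead of bond forming. Donor and conjugating groups on the vinyl fragment should stabilise the separating fragments, and they should push the transition state slightly towards dissociation. C6-O5 was therefore expected to be strongly stretched. The forecaster expected C3-C8 to be long at the transition state, since the substituted, conjugated terminus C8 should bond late.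

Both energies and geometries are those of a neural network potential named OrbMol v2. The scale is gas-phase electronic energy, from the path's first minimum. For the step as a whole, the calculation yields a -19.9 kcal/mol reaction energy between the path's two minima. The saddle point gives a barrier that comes to 28.9 kcal/mol. The blind guess of 25.0 kcal/mol for the barrier came out 3.9 kcal/mol too low. The path was followed from one initial conformer.

Now the bonds. GFN2-xTB provided the Wiberg bond orders. In the enol part of the chain the computed structure shows C9-C8 with a bond order of 1.36 in the transition state and O5-C9 with a bond order of 1.35. The allyl part has C4-C6 with a bond order of 1.38 and C3-C4 with a bond order of 1.54. The new carbon-carbon bond appears as C3-C8 with a bond order of 0.32. Geometry adds a C3-C8 distance of 1.54 Å at the path's product end and a C3-C8 distance of 2.23 Å in the transition structure. The forecast of 2.38 Å for C3-C8 ended up 0.15 Å too long. The breaking carbon-oxygen bond appears as C6-O5 with a bond order of 0.44. Its geometry gives C6-O5 of length 1.43 Å at the path's start and a C6-O5 distance of 1.90 Å in the transition structure. The forecast of 2.02 Å for C6-O5 was 0.12 Å too long. The potential imitates ωB97M-V with def2-TZVPD. To match DFT on similar steps, the energy of the saddle point was lowered by three tenths of a kcal/mol.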